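`FC(F)(F)C[C:9](CC(F)(F)F)=[O+:8][O-:7].FC(F)C[OH:1]`

The bonds at issue are C9-O1, O7-H1 and O1-H1, in the step `FC(F)(F)C[C:9](CC(F)(F)F)=[O+:8][O-:7].FC(F)C[OH:1]>>FC(F)C[O:1][C:9](CC(F)(F)F)(CC(F)(F)F)[O:8][OH:7]`. C9-O1 and O7-H1 form, and O1-H1 breaks. The step drawn here, read from left to right, is an addition of the O-H bond of a single water or alcohol molecule across a carbonyl oxide, computed in the gas phase. Partner A is `[O-:7][O+:8]=[C:9](CC(F)(F)F)CC(F)(F)F`, which bears O7, O8 and C9, and partner B is `[OH:1]CC(F)F`, which bears O1 and H1.

In the drawing of partner A, C9 carries two trifluoroethyl groups and a double bond to O8. O8 bears the positive formal charge and is joined to O7, which bears the negative one. In partner B, O1 carries H1 and a difluoroethyl group. In the product, C9-O8 drops to a single bond, C9 bears O1 and O8, and O7 bears the former H1. The structures alone leave several matters open. How long are the forming and breaking bonds at the saddle point? Does H1 shift in the same stretch of the path as the new bond to C9 closes?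

The optimised transition state has 2.03 Å for C9-O1 and 1.39 Å for O7-H1 and 1.10 Å for O1-H1 at the transition state. For comparison, the path ends with C9-O1 at 1.40 Å at the product end of the path and O7-H1 at 0.97 Å. At its start stands O1-H1 at 0.99 Å at the reactant end of the path. Bond orders are Wiberg bond orders in the IAO basis and charges are IAO charges, at B3LYP-D3(BJ)/def2-SVP. How far has each bond come? C9-O1 has covered 34% of the way to its product bond order at the transition state, O7-H1 has covered 27% of the way to its product bond order, and O1-H1 has covered 25% of the way to its product bond order. The same structure carries a C9-O8 bond order of 1.35. On average the three forming and breaking bonds stand at 29% of their change in bond order, and the saddle point is early. Along the path O7-H1 and O1-H1 change together, and along the path the bonds change in one stage.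

Which motions carry the system across the saddle point? The structure has a single imaginary frequency of 515i cm-1. O7-H1 makes up 63% of the stretching of the three forming and breaking bonds in the imaginary mode, O1-H1 makes up 26% of the stretching of the three forming and breaking bonds in the imaginary mode, and C9-O1 makes up 11% of the stretching of the three forming and breaking bonds in the imaginary mode.

Which partner gives electrons? The gap from the HOMO of partner B to the LUMO of partner A at B3LYP-D3(BJ)/def2-SVP, 5.1 eV, is smaller than the gap from the HOMO of partner A to the LUMO of partner B at B3LYP-D3(BJ)/def2-SVP, 7.9 eV. In the calculation, partner B has given up 0.04 e of charge at the transition state, and partner A has taken up 0.04 e of charge at the transition state.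

Now the energies. What follows is electronic energy at ωB97M-V/def2-TZVP on geometries from B3LYP-D3(BJ)/def2-SVP in the gas phase, with each barrier counted from the separated molecules, wherever nothing else is named. What does it cost to bend each partner into shape? The electronic distortion energy of partner A at B3LYP-D3(BJ)/def2-SVP in the gas phase, 18.3 kcal/mol, is larger than that of partner B, 11.7 kcal/mol. Opposite this cost stands an electronic interaction energy of -35.5 kcal/mol between the two distorted partners at the transition state at B3LYP-D3(BJ)/def2-SVP in the gas phase.

How high is the step? The calculation gives a barrier of -1.1 kcal/mol at ωB97M-V/def2-TZVP//B3LYP-D3(BJ)/def2-SVP in the gas phase, in electronic energy, above the separated molecules. Beside it stands a barrier of 10.2 kcal/mol at ωB97M-V/def2-TZVP//B3LYP-D3(BJ)/def2-SVP in the gas phase, in electronic energy, above the complex of the two partners. The separated molecules first bind to a complex that lies 11.3 kcal/mol below them; the saddle point lies above that complex and below the separated molecules: hence the minus sign. Where does the step end? It closes with a reaction energy of -46.6 kcal/mol at ωB97M-V/def2-TZVP//B3LYP-D3(BJ)/def2-SVP in the gas phase, in electronic energy, between the separate, relaxed molecules of the two sides.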